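The bonds to be made and broken, named by their atom labels, are read from the drawn reaction `CC(C)C[CH2:3][CH2:5][N+:7](C)(C)[O-:4]>>CC(C)C[CH:3]=[CH2:5].C[N:7](C)[OH:4]`. The step drawn here, read from left to right, is a Cope elimination. The reactant is a single neutral molecule, an amine oxide with opposite formal charges on adjacent atoms: N7 bears the plus charge and O4 the minus charge. N7 carries two methyl groups, O4 and the methylene carbon C5. O4 has no other bond. C5 is joined to N7 and to C3 and holds two hydrogens. C3 is the neighbouring methylene carbon of the chain; it holds H3 and one further hydrogen, and beyond it the chain runs through a further methylene group to a carbon with two methyl groups. Read along the bonds of the reactant, the reacting atoms make an unbroken sequence from O4 through N7, C5 and C3 to H3, with both ends in the same molecule. H3 passes from C3 to O4: H3-C3 breaks and H3-O4 forms. C5-N7 breaks, which parts the nitrogen from the carbon chain. C3-C5 rises to a double bond. The nitrogen-oxygen bond stays in place, and the two methyl groups stay on N7. Two molecules stand on the right. One is `[CH2:5]=[CH:3]CC(C)C`, a terminal alkene, whose new double bond joins C3 and C5; C5 is now a methylene end and C3 bears one hydrogen. The other is `C[N:7](C)[OH:4]`, a neutral dimethylhydroxylamine, whose new hydroxyl group holds the former H3 on O4 and whose N7 now has no formal charge. Counted from the reactant at its lowest located minimum: electronic energies, gas phase, geometries from B3LYP-D3(BJ)/def2-SVP throughout. From M06-2X/def2-TZVP to ωB97M-V/def2-TZVP this step's barrier goes from 29.7 kcal/mol to 28.8 kcal/mol: by -0.9 kcal/mol. That move has a median of -0.7 kcal/mol in its class (58 steps computed alike) and runs from -1.0 kcal/mol to 0.0 kcal/mol in eight of ten: this step lies inside that span. Add the class's median to a barrier at M06-2X/def2-TZVP: in eight of ten or more of these steps the sum lay within 0.7 kcal/mol of the barrier at ωB97M-V/def2-TZVP; on a next step of the class allow for as much. For this step the sum is 29.0 kcal/mol and the barrier at ωB97M-V/def2-TZVP 28.8 kcal/mol: 0.2 kcal/mol apart, within the allowance; taken as it is, the barrier at M06-2X/def2-TZVP misses that at ωB97M-V/def2-TZVP by 0.9 kcal/mol; this step is itself among the 58 steps counted.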